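What exactly changes in this ring when it lets go of its two nitrogen atoms?

Read the groups off the drawing, `C[C@@H:9]1[CH:1]=[C:8](C2CC2)[CH2:3][N:6]=[N:2]1>>C/[CH:9]=[CH:1]\[C:8](C1CC1)=[CH2:3].[N:6]#[N:2]`: a methyl group and one hydrogen sit on C9, which is bonded to N2, and a cyclopropyl group sits on C8, which is bonded to the methylene carbon C3, and C3 in turn carries N6.

As drawn, from left to right, this step is a retro-Diels-Alder loss of dinitrogen from a 3,6-dihydropyridazine to a diene.

On the left stands a single molecule, a six-membered ring with two adjacent nitrogen atoms joined by a double bond. C1 carries one hydrogen and links C9 to C8. On the right stand two separate molecules, an open-chain diene and dinitrogen. Two bonds break, C9-N2 and C3-N6, and with them the ring is gone and the nitrogen pair is cut off from the carbon chain. Along that chain, C9-C1 rises to a double bond and C8-C3 rises to a double bond, while C1-C8 drops to a single bond. N6-N2 rises to a triple bond. In the diene, C3 is a terminal methylene on C8. The new C9-C1 double bond is drawn cis, with the methyl group and C8 on the same side. The stereocentre drawn at C9 is gone.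

Both levels are run on one set of geometries, from B3LYP-D3(BJ)/def2-SVP; electronic energies in the gas phase are used throughout; a reaction energy is the difference between the separate, relaxed molecules of the two sides.

For this step the calculation gives a reaction energy of -27.6 kcal/mol at B3LYP-D3(BJ)/def2-SVP and of -31.7 kcal/mol at ωB97M-V/def2-TZVP: a shift of -4.1 kcal/mol.

In this class, with 345 steps counted, the median shift is -5.0 kcal/mol, with eight of ten between -6.5 kcal/mol and -3.4 kcal/mol; this step, one of those counted, lies inside that span.

Given a further step of the class, take 5.0 kcal/mol off its reaction energy at B3LYP-D3(BJ)/def2-SVP to estimate the one at ωB97M-V/def2-TZVP, with a margin of 1.6 kcal/mol (how far that span reaches from its median); the margin tells how well the one level can stand in for the other in this class, not how accurate either is.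

Applied to this step, the rule turns -27.6 kcal/mol into -32.6 kcal/mol (less 5.0 kcal/mol); at ωB97M-V/def2-TZVP the calculation gives -31.7 kcal/mol; the two values lie 0.9 kcal/mol apart, inside the margin.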